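`[CH:3]#[N+:9][CH2-:7].C/[CH:1]=[CH:2]/C=O`

Which bonds have to be made and broken, C3-C2 and C7-C1 among them, to get from the left side to the right side of `[CH:3]#[N+:9][CH2-:7].C/[CH:1]=[CH:2]/C=O>>C[C@@H:1]1[CH2:7][N:9]=[CH:3][C@H:2]1C=O`?

As drawn, from left to right, this step is a 1,3-dipolar cycloaddition of a nitrile ylide to an alkene.

Let us start with the new bonds, since you named them. C3-C2 forms, and C7-C1 forms. That makes two bonds formed, each joining one molecule to the other. As for breaking, every pair of atoms joined on the left side stays joined on the right side, so nothing comes apart outright. C2-C1 drops to a single bond.

Now look at what carries these atoms. The ylide is a chain of three heavy atoms: C3, N9 and C7. C3 bears one hydrogen and is triple-bonded to N9. N9 bears the formal positive charge and is singly bonded to C7. C7 bears two hydrogens and the formal negative charge. The two ends of this chain, C3 and C7, are the atoms that take the new bonds.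

The alkene is crotonaldehyde, a chain of four carbons ending in an aldehyde. C1 and C2 are the carbons of its double bond, and the methyl and formyl groups are drawn trans across it. C1 bears the methyl group and one hydrogen. C2 bears the formyl group and one hydrogen.

The labels also tell you how the ends pair up. C3 is the partner of C2, the carbon with the formyl group, and C7 is the partner of C1, the carbon with the methyl group.

The product is a five-membered ring of C1, C7, N9, C3 and C2, with no formal charges as drawn. A double bond joins N9 and C3 in the ring, where the left side has a triple bond. C1 and C2 are stereocentres as drawn, still bearing their methyl and formyl groups, and C7 is a ring methylene.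

B3LYP-D3(BJ)/def2-SVP for energies, geometries and harmonic frequencies alike, ideal gases at 298.15 K and 1 atm each; in this class two molecules meet at the saddle point, and barriers count from the separated molecules.

The Gibbs free energy of activation is the electronic barrier plus the changes in zero-point energy and thermal enthalpy, plus the entropy term, which is minus the temperature times the change in entropy.

A correction of +13.2 kcal/mol leads from 3.0 kcal/mol in electronic energy to 16.2 kcal/mol in free energy.

The entropy term alone comes to +12.4 kcal/mol: at the saddle point two molecules move as one unit, and free motion has turned into vibration.

Four in five of 104 counted reactions of the class show a correction from +12.6 kcal/mol to +13.8 kcal/mol, median +13.2 kcal/mol; here it lies inside that range.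

For a further reaction of the class: its electronic barrier plus 13.2 kcal/mol, margin 0.6 kcal/mol: enough in at least four of five counted reactions.

Here: 16.2 kcal/mol by the sum, 16.2 kcal/mol by the calculation: 0.0 kcal/mol apart, inside the margin.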